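The question is how high the barrier of the step `[CH:2]#[N+:7][O-:9].O=C1C=C(Cl)C(=O)[CH:3]=[CH:8]1>>O=C1C=C(Cl)C(=O)[C@@H:3]2[O:9][N:7]=[CH:2][C@H:8]12` lies and what its transition state looks like.

The forecaster saw the structures, the bonds that change, the level of theory and the medium, and it saw no number of the calculation. As drawn, from left to right, this step is a 1,3-dipolar cycloaddition of a nitrile oxide to an alkene. Partner A is `[CH:2]#[N+:7][O-:9]`, which bears C2, N7 and O9, and partner B is `O=C1[CH:8]=[CH:3]C(=O)C(Cl)=C1`, which bears C3 and C8. Partner A is a chain of C2, N7 and O9, drawn with a positive charge on N7 and a negative charge on O9. Partner B is a six-membered ring with two carbonyl groups. C3 and C8 make up its double bond without a substituent, each of them joined to a carbonyl carbon, and the chlorine stands on the other ring double bond. Two bonds form, C2-C8 and O9-C3, while C8-C3 drops to a single bond and C2-N7 drops from a triple to a double bond. A five-membered ring closes through C2, N7, O9, C3 and C8, fused to the six-membered ring.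

The forecaster assumed that both bonds would form in one transition state. The forecaster judged the double bond between C3 and C8 to be very electron-poor, with a carbonyl group beside each carbon. It reasoned, mistakenly, that C2 would carry the larger frontier coefficient for such an alkene, whereas the relevant orbital, the nitrile oxide's HOMO, has its larger coefficient on the oxygen. On the forecaster's premise, C2-C8 should run ahead of O9-C3 at the transition state. The forecaster argued that O9 would lag because it was bound to a formally positive nitrogen. One would expect two unequal lengths from this, the shorter one for C2-C8. The forecaster expected a low barrier because partner A was small and the double bond of partner B strongly activated. With a low barrier, the transition state should not be late. The forecaster judged that both bonds would already be clearly engaged, and it concluded that the transition state would be central.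

Now the calculation, where the path has a single stage. The optimised saddle point has C2-C8 at 2.12 Å at the transition state. The forecast of 2.18 Å for C2-C8 proved 0.06 Å too long, which counts as a hit. For the other forming bond, the geometry shows O9-C3 at 2.34 Å. The forecast of 2.38 Å for O9-C3 proved 0.04 Å too long, which counts as a hit. The finished ring carries C2-C8 at 1.52 Å at the product end of the path and O9-C3 at 1.46 Å.

The next matter is the progress of the bonds, and here charges are IAO charges and bond orders are Wiberg bond orders in the IAO basis, at B3LYP-D3(BJ)/def2-SVP. The saddle point carries a bond order of 0.34 for C2-C8 at the transition state and a bond order of 0.22 for O9-C3. Among the bonds present from the start, it has a bond order of 2.13 for C2-N7, a bond order of 1.52 for C8-C3 and a bond order of 1.45 for N7-O9. C2-C8 stands at 34% of its change in bond order, and O9-C3 stands at 23% of its change in bond order. On average the two forming bonds stand at 29% of their change in bond order. The blind forecast that the transition state would be central does not hold: this is an early transition state.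

That leaves the energies. Unless something else is named, barriers are counted from the separated molecules and given in electronic energy, in the gas phase, at ωB97M-V/def2-TZVP//B3LYP-D3(BJ)/def2-SVP. Across the whole step, the calculation has a reaction energy of -40.6 kcal/mol at ωB97M-V/def2-TZVP//B3LYP-D3(BJ)/def2-SVP in the gas phase, in electronic energy, between the separate, relaxed molecules of the two sides. Between the frontier orbitals of the two partners, the gap from the HOMO of partner B to the LUMO of partner A at B3LYP-D3(BJ)/def2-SVP, 8.1 eV, is larger than the gap from the HOMO of partner A to the LUMO of partner B at B3LYP-D3(BJ)/def2-SVP, 3.6 eV. At the saddle point, partner A has given up 0.06 e of charge at the transition state, and partner B has taken up 0.06 e of charge at the transition state. The climb can be split into its parts: the 18.2 kcal/mol of electronic energy to distort partner A, the 4.7 kcal/mol of electronic energy to distort partner B and the electronic interaction energy of -16.4 kcal/mol between them add up to the barrier of 6.5 kcal/mol in electronic energy above the separated molecules at B3LYP-D3(BJ)/def2-SVP in the gas phase. The height of the climb for the step comes out as a barrier of 11.0 kcal/mol at ωB97M-V/def2-TZVP//B3LYP-D3(BJ)/def2-SVP in the gas phase, in electronic energy, above the separated molecules. The blind forecast of 10.5 kcal/mol for the barrier in electronic energy above the separated molecules at ωB97M-V/def2-TZVP//B3LYP-D3(BJ)/def2-SVP in the gas phase proved 0.5 kcal/mol too low, which counts as a hit.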